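A forecaster with only the drawn structures, the changing bonds, the level and the medium in front of it had no number of the calculation to go on. The step as drawn is `C[C@:5]1([CH:3]=O)[CH:4]=[CH:7][CH:2]=[C:6]1C=O>>C[C:5]1=[C:6](C=O)[CH:2]=[CH:7][C@@H:4]1[CH:3]=O`. As drawn, from left to right, this step is a [1,5]-sigmatropic shift of an acyl group around a cyclopentadiene ring.

The reactant holds a five-membered carbon ring. C5 is the saturated ring carbon, and it bears a methyl group and the formyl group whose carbon is C3. The double bonds of the ring are C4-C7 and C2-C6, and C6 carries a second formyl group. In the product C3 sits on C4, which is now saturated and bears one hydrogen, and the methyl group remains on C5. C4 and C5 are neighbours in the ring, so C3 moves by one ring position, and reactant and product are isomers. The C3-C5 bond breaks and the C3-C4 bond forms. C5-C6 rises to a double bond, C7-C2 rises to a double bond, C4-C7 drops to a single bond and C2-C6 drops to a single bond.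

From these structures the forecaster pictured C3 as a three-centre bridge that would touch C5 and C4 at once. It reasoned that the carbonyl pi system of the formyl group would accept electron density from the ring while the two bonds were long. The forecaster argued that such an acyl group would move far more easily than the methyl group on C5. In the forecaster's view the second formyl group would remain conjugated on both sides of the step. The forecaster judged that a methyl group on a double-bond carbon would bring a small stabilisation, and it concluded that the step should be close to thermoneutral. The forecaster inferred a central transition state from that balance. The forecaster expected C3-C5 to be somewhat shorter than C3-C4 at that point, and it expected both to be stretched as a bridging carbon should be. The forecaster reasoned that the ease of acyl migration would hold the barrier down, and it assumed that the quaternary centre and the extra formyl group would add to it somewhat.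

Take the bond that breaks. The optimised reactant has C3-C5 measuring 1.55 Å at the reactant end of the path. The saddle point of the calculation has C3-C5 measuring 1.91 Å at the transition state. The forecast of 2.05 Å for C3-C5 was 0.14 Å too long, which counts as a hit.

Now the bond that forms. The same saddle point has C3-C4 measuring 1.89 Å. The forecast of 2.15 Å for C3-C4 was 0.26 Å too long. The optimised product has C3-C4 measuring 1.54 Å at the product end of the path. C3-C4 at the transition state, 1.89 Å, and C3-C5, 1.91 Å, are about the same.

What moves in the reaction coordinate? The saddle point carries a single imaginary frequency of 435i cm-1. Of the stretching of the two forming and breaking bonds in the imaginary mode, C3-C4 makes up 53%.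

How far have the bonds changed at this point? Bond orders are Wiberg bond orders in the IAO basis and charges are IAO charges, at B3LYP-D3(BJ)/def2-SVP. The two bonds at the migrating carbon appear as C3-C4 with a bond order of 0.44 at the transition state and C3-C5 with a bond order of 0.40. Around the ring stand C5-C6 with a bond order of 1.24 and C7-C2 with a bond order of 1.48. The remaining two ring bonds appear as C4-C7 with a bond order of 1.29 and C2-C6 with a bond order of 1.35. C3-C4 has covered 46% of the way to its product bond order, and C3-C5 has covered 58% of the way to its product bond order. The two forming and breaking bonds have made 52% of their change in bond order on average. That leaves the place of the saddle point on the path. The blind forecast that the transition state would be central holds: the saddle point is central. Along the path the bonds change in one stage.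

The energies come next. Barriers are counted from the minimum at the reactant end of the path; unless something else is named they are given in electronic energy, in the gas phase, at ωB97M-V/def2-TZVP//B3LYP-D3(BJ)/def2-SVP. For the overall step the calculation has a reaction energy of 1.5 kcal/mol in electronic energy between the minima at the two ends of the path at ωB97M-V/def2-TZVP//B3LYP-D3(BJ)/def2-SVP in the gas phase. How high is the climb to the saddle point? The barrier in electronic energy above the minimum at the reactant end of the path in the gas phase, always with the saddle point and the minima on both sides as optimised at B3LYP-D3(BJ)/def2-SVP, comes to 14.5 kcal/mol at B3LYP-D3(BJ)/def2-SVP, 13.9 kcal/mol at M06-2X/6-311+G(d,p), 15.4 kcal/mol at ωB97X-D/def2-SVP, 14.8 kcal/mol at ωB97X-D/def2-TZVP and 15.0 kcal/mol at ωB97M-V/def2-TZVP. The blind forecast of 22.0 kcal/mol for the barrier in electronic energy above the minimum at the reactant end of the path at ωB97M-V/def2-TZVP//B3LYP-D3(BJ)/def2-SVP in the gas phase was 7.0 kcal/mol too high.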